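The forecaster reasoned that this fragmentation is, read backwards, the addition of a sigma bond to an alkene through four centres. It expected the barrier of such a process to be high unless polarity helps. Let us put the structures on the board while we retell the rest. The reactant is `C[C:6](=O)[CH2:4][C:1](C)(N)[N:3]=O`, and the products are `C[C:1](N)=[CH2:4]` and `C[C:6](=O)[N:3]=O`. Reading the drawings, C1 carries a methyl group, an amino group and the nitroso nitrogen N3. C4 is the methylene group between C1 and the acyl carbon C6. Between reactant and products C1-N3 breaks, C4-C6 breaks, C6-N3 forms, and C1-C4 rises to a double bond. The reacting atoms C1, C4, C6 and N3 make a ring of four atoms at the transition state.

Now the rest of the reasoning. The forecaster thought that polarity would help considerably here. It reasoned that the amino group on C1 could push the nitroso group out, and that C1 would take on iminium-like character. The forecaster judged the bond from a tertiary carbon to a nitroso nitrogen to be weak in itself. C1-N3 was therefore expected to be strongly stretched at the transition state, largely broken. For C4-C6 the forecaster expected a moderate stretch, since it pictured the acyl carbon as shared between C4 and N3. The barrier was expected to stay high for a four-centre process, though eased by the push and pull of the substituents. The forecaster argued that with one bond essentially gone the transition state should look like the products, so it should be late.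

The saddle point and the energies are the RGD1 data set's: electronic energies at B3LYP-D3/TZVP in the gas phase, each side as the set optimised it, each molecule on its own. The set assigned the saddle point to this reaction with a trained classifier and reports no path followed from it at a DFT level. Bond orders (Wiberg, IAO basis) and IAO charges are ours, at B3LYP-D3(BJ)/def2-SVP on the set's geometries.

We begin with the geometry of the four-membered ring, and with the bond to the nitroso nitrogen. The optimised saddle point has C1-N3 measuring 1.94 Å at the transition state. On that distance, the forecast of 2.45 Å for C1-N3 is 0.51 Å longer than the calculated value. Next to it on the board we write the bond from the methylene carbon to the acyl carbon, and the structure shows C4-C6 measuring 1.85 Å. The forecast of 1.95 Å for C4-C6 is 0.10 Å longer than the calculated value and counts as a hit. The third side of the ring is the new bond, with C6-N3 measuring 1.70 Å.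

Lengths are one thing, bond orders another, and we write those beside each side of the ring. The two breaking bonds can be set against each other directly: the bond order of C1-N3 at the transition state, 0.43, is smaller than that of C4-C6, 0.55. For the new bond we find a C6-N3 bond order of 0.61 at the transition state, and for the fourth side of the ring a C1-C4 bond order of 1.12.

How far has each bond come, as a share of its own change between reactant and products? C1-N3 stands at 54% of its change in bond order, and C4-C6 stands at 43% of its change in bond order. For the forming bond, C6-N3 stands at 61% of its change in bond order. As one figure for the ring, the three forming and breaking bonds have made 53% of their change in bond order on average. The same analysis yields a synchronicity of 0.91 at the transition state. That brings us to the look of the transition state as a whole: the blind forecast that the transition state would be late does not hold: the saddle point is central.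

The energies remain, and we take the two sides before the height. For products against reactant the data set has a 27.7 kcal/mol reaction energy. Seen from the enamine and the acyl nitroso compound, the way back has a reverse barrier of 8.9 kcal/mol above the separate products. In the forward direction the calculation gives a barrier above the reactant that comes to 36.7 kcal/mol. Against that height, the blind forecast of 52.0 kcal/mol for the barrier lies 15.3 kcal/mol over the calculated value.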